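A: Start with the drawing, `C[C@H:8]([N:2]=[C:7]=O)[CH2:6]N`. C8 is a saturated carbon that bears a methyl group, the isocyanate nitrogen N2 and the methylene carbon C6. C6 carries the amino group. C7 is the isocyanate carbon, bonded to N2 and to the oxygen.

B: And the product?

A: It is `C[C@@H:8]1[C:7](=O)[N:2]1[CH2:6]N`. C8, C7 and N2 make up a three-membered ring, C7 keeps its oxygen, and the aminomethyl group now sits on N2.

B: So which bonds have to change?

A: C8-C7 forms and closes the ring. C6-N2 forms. C8-C6 breaks. The aminomethyl group moves from carbon to nitrogen in the same step as the ring closure, and the reacting atoms form a ring of four atoms at the transition state.

B: What would one expect from the structures alone?

A: A forecaster who saw only the structures reasoned that C8 has no lone pair and no leaving group. It reasoned that C8 could bond to C7 only if the bond to C6 were loosened, and that this would need N2 to be reaching for C6 already. The forecaster thought the amino group would stabilise positive character at the migrating carbon. It therefore expected the new bond from C6 to N2 to change before the old bond from C6 to C8.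

B: And the position of the saddle point?

A: The forecaster judged that the small acyl ring would be costly to make, so the transition state should be late. It also expected two stages: ring closure would begin, and the transfer of the aminomethyl group would be completed afterwards. With a carbon-carbon bond given up and no nucleophilic help, the barrier was expected to be very high.

B: Then follow the path. Conventions, please.

A: For energies, unless something else is named, an energy here is an electronic energy at B3LYP-D3(BJ)/def2-SVP in the gas phase, and a barrier is counted from the minimum at the reactant end of the path. For the bonds, by bond order is meant the Wiberg bond order in the IAO basis, by charge the IAO charge.

B: What do the three bonds look like at the top of the path?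

A: Look at where C6 stands between its two partners: 42% into the stretch of the path in which the bonds change, the electronic energy at B3LYP-D3(BJ)/def2-SVP in the gas phase stands at 98.9 kcal/mol above the minimum at the reactant end of the path; C8-C7 is 1.50 Å long (bond order 0.84), C6-N2 is 2.32 Å long (0.17), C8-C6 is 2.49 Å long (0.15).

B: That is the saddle point itself?

A: Yes, the transition state comes at 42% of the stretch of the path in which the bonds change.

B: How does that bear on its position?

A: On position, the blind forecast that the transition state would be late holds: judged by how far the bond changes have come, the transition state is late.

B: Which of the two bonds at C6 goes earlier?

A: The forecast that C6-N2 would change before C8-C6 along the path does not hold: along the path C6-N2 lags behind C8-C6. For the ring closure, along the path C8-C7 changes before C6-N2.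

B: Where are the midpoints?

A: In the calculation C8-C6 is half changed at 24% of the stretch of the path in which the bonds change, and C6-N2 is half changed at 71% of that stretch.

B: Does that gap make separate stages?

A: As to the shape of the path, the blind forecast that the path would run in two stages does not hold: along the path the bonds change in one stage.

B: How high is the climb?

A: The path has a barrier in electronic energy above the minimum at the reactant end of the path at B3LYP-D3(BJ)/def2-SVP in the gas phase that comes to 98.9 kcal/mol. A single point on the same geometry yields a barrier in electronic energy above the minimum at the reactant end of the path at ωB97M-V/def2-TZVP//B3LYP-D3(BJ)/def2-SVP in the gas phase that comes to 96.7 kcal/mol.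

B: Against the estimate?

A: For the height, the blind forecast of 75.0 kcal/mol for the barrier in electronic energy above the minimum at the reactant end of the path at B3LYP-D3(BJ)/def2-SVP in the gas phase was 23.9 kcal/mol too low.

B: Last, the product end. What remains to look at there?

A: The contact between C6 and N2, and the energy still stored in the molecule: 98% into the stretch of the path in which the bonds change, the electronic energy at B3LYP-D3(BJ)/def2-SVP in the gas phase stands at 52.7 kcal/mol above the minimum at the reactant end of the path; C8-C7 is 1.47 Å long (bond order 0.90), C6-N2 is 1.65 Å long (0.79), C8-C6 is 2.64 Å long (0.03).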